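`[H]/N=[C:5]1\[C:3](=O)[NH:8][CH:7]1O`

Two bonds have to be given up in this step: C7-C5 breaks and N8-C3 breaks. Both belong to the ring of the reactant `[H]/N=[C:5]1\[C:3](=O)[NH:8][CH:7]1O`, in which C5, C3, N8 and C7 are joined in turn. C5 carries the imino group outside the ring, C3 the carbonyl oxygen, and C7 the hydroxyl group. Cutting the ring at these two places leaves two pieces of two ring atoms each. C7 and N8 stay joined and appear in `[H]/[N:8]=[CH:7]/O`, where C7-N8 rises to a double bond. C3 and C5 stay joined and appear in `N=[C:5]=[C:3]=O`, where C3-C5 rises to a double bond as part of a chain of cumulated double bonds. At the saddle point the reacting atoms form a ring of four atoms.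

The drawn structures say which bonds change; they are silent on the cost. How high is the barrier of this cleavage, and how does the number depend on the level at which it is evaluated? What does the reaction energy come to at each level? The saddle point and the minima on both sides were optimised at B3LYP-D3(BJ)/def2-SVP, and every other level enters as a single point on those structures. A convention is needed at this point: barriers are counted from the minimum at the reactant end of the path; unless something else is named they are given in electronic energy, in the gas phase, at B3LYP-D3(BJ)/def2-SVP.

For the step as a whole, on the geometries optimised at B3LYP-D3(BJ)/def2-SVP, the saddle point's and those of the minima on both sides, the barrier in electronic energy above the minimum at the reactant end of the path in the gas phase comes to 63.9 kcal/mol at B3LYP-D3(BJ)/def2-SVP, 64.3 kcal/mol at B3LYP/def2-SVP and 68.1 kcal/mol at ωB97M-V/def2-TZVP. The level of the geometries and its counterpart lacking the dispersion term come next: at B3LYP-D3(BJ)/def2-SVP, in electronic energy, the D3(BJ) dispersion term moves the barrier, counted from the minimum at the reactant end of the path, by 0.4 kcal/mol, which counts as about the same. For the products, the level of the geometries yields a 47.7 kcal/mol reaction energy in electronic energy between the minima at the two ends of the path at B3LYP-D3(BJ)/def2-SVP in the gas phase. With the dispersion term left out, the same two minima are separated by a 47.4 kcal/mol reaction energy in electronic energy between the minima at the two ends of the path at B3LYP/def2-SVP//B3LYP-D3(BJ)/def2-SVP in the gas phase. The remaining level differs in both its name and its basis set, and going from B3LYP-D3(BJ)/def2-SVP to ωB97M-V/def2-TZVP//B3LYP-D3(BJ)/def2-SVP, in electronic energy in the gas phase, raises the barrier, counted from the minimum at the reactant end of the path, by 4.2 kcal/mol. For the two fragments, the calculation there finds a 52.4 kcal/mol reaction energy in electronic energy between the minima at the two ends of the path at ωB97M-V/def2-TZVP//B3LYP-D3(BJ)/def2-SVP in the gas phase.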